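Let us start with the ring of atoms in which the bonds change, and for that we write the whole reaction on the board: `[CH2:6]=[S+:2][O-:7].CC(C)(C)C(=O)[CH:1]=[CH2:3]>>CC(C)(C)C(=O)[C@H:1]1[CH2:6][S:2][O:7][CH2:3]1`. As drawn, from left to right, this step is a 1,3-dipolar cycloaddition of a sulfine (a thiocarbonyl oxide) to an alkene.

We read the left-hand side slowly. In one partner, C6 is a methylene end, doubly bonded to S2, and S2 also carries O7. S2 has a formal positive charge and O7 a formal negative one. In the other partner, C1 and C3 share a double bond. C3 is a terminal methylene, and C1 bears a carbonyl group whose carbon holds a tert-butyl group.

Now we look across the arrow. C6 joins C1 and O7 joins C3. These two new bonds close a ring that runs through C1, C6, S2, O7 and C3. C6-S2 drops to a single bond, and C1-C3 drops to a single bond. At the saddle point, the reacting atoms form a ring of five atoms. The calculation has this saddle point exo and s-cis: the carbonyl group on C1 has its oxygen on the same side of its bond to C1 as the double bond C1-C3.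

Where do the structures come from? The saddle point and the minima on both sides were optimised at B3LYP-D3(BJ)/def2-SVP in the gas phase. Each of the three other levels on our board is a single point on those geometries. That leaves us with some open questions. What does each of these levels do to the barrier of this one saddle point? How high is the barrier at each level? And what reaction energy goes with each?

Energies are given in electronic energy at B3LYP-D3(BJ)/def2-SVP in the gas phase, unless something else is named, and a barrier is counted from the separated molecules.

We take the shifts, one level at a time, beginning with the level that keeps the basis set of the geometry. Going from B3LYP-D3(BJ)/def2-SVP to ωB97X-D/def2-SVP//B3LYP-D3(BJ)/def2-SVP, in electronic energy in the gas phase, raises the barrier, counted from the separated molecules, by 5.2 kcal/mol. Next we change the basis set: going from B3LYP-D3(BJ)/def2-SVP to ωB97X-D/def2-TZVP//B3LYP-D3(BJ)/def2-SVP, in electronic energy in the gas phase, raises the barrier, counted from the separated molecules, by 13.1 kcal/mol. Then we change the functional and keep that basis set: going from B3LYP-D3(BJ)/def2-SVP to ωB97M-V/def2-TZVP//B3LYP-D3(BJ)/def2-SVP, in electronic energy in the gas phase, raises the barrier, counted from the separated molecules, by 10.9 kcal/mol.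

Now we write the barriers themselves in a column, beginning with the level of the geometry. Our saddle point carries a 6.1 kcal/mol barrier in electronic energy above the separated molecules at B3LYP-D3(BJ)/def2-SVP in the gas phase. Below that entry we write an 11.3 kcal/mol barrier in electronic energy above the separated molecules at ωB97X-D/def2-SVP//B3LYP-D3(BJ)/def2-SVP in the gas phase. The next line holds a 19.2 kcal/mol barrier in electronic energy above the separated molecules at ωB97X-D/def2-TZVP//B3LYP-D3(BJ)/def2-SVP in the gas phase. The column closes with a 17.0 kcal/mol barrier in electronic energy above the separated molecules at ωB97M-V/def2-TZVP//B3LYP-D3(BJ)/def2-SVP in the gas phase.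

One column remains, for the two ends of the step, in the same order of levels. It opens with a -43.9 kcal/mol reaction energy in electronic energy between the separate, relaxed molecules of the two sides at B3LYP-D3(BJ)/def2-SVP in the gas phase. Under that entry stands a -49.4 kcal/mol reaction energy in electronic energy between the separate, relaxed molecules of the two sides at ωB97X-D/def2-SVP//B3LYP-D3(BJ)/def2-SVP in the gas phase. The next line holds a -32.7 kcal/mol reaction energy in electronic energy between the separate, relaxed molecules of the two sides at ωB97X-D/def2-TZVP//B3LYP-D3(BJ)/def2-SVP in the gas phase. The last line holds a -35.0 kcal/mol reaction energy in electronic energy between the separate, relaxed molecules of the two sides at ωB97M-V/def2-TZVP//B3LYP-D3(BJ)/def2-SVP in the gas phase.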